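`C[Si:5](C)(C)[C@@H:8]1[CH:2]=[CH:1][CH:9]=[C:6]1C(F)F`

In the reactant the trimethylsilyl group sits on C8, a saturated ring carbon that also carries one hydrogen. The ring holds five carbons: C8, C2, C1, C9 and C6. C8 is bonded to C2 on one side and to C6 on the other, and C6 carries the difluoromethyl group. C2 is doubly bonded to C1, and C9 is doubly bonded to C6. The reaction as drawn is `C[Si:5](C)(C)[C@@H:8]1[CH:2]=[CH:1][CH:9]=[C:6]1C(F)F>>C[Si:5](C)(C)[C@H:2]1[CH:8]=[C:6](C(F)F)[CH:9]=[CH:1]1`. As drawn, from left to right, this step is a [1,5]-sigmatropic shift of a silyl group around a cyclopentadiene ring. In the product the silicon Si5 stands on C2, and the difluoromethyl group stays on C6. Si5-C8 breaks and Si5-C2 forms. In the drawing C8-C6 and C1-C9 rise to double bonds, while C2-C1 and C9-C6 drop to single bonds.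

The forecaster reasoned that the silicon should slide across the C8-C2 edge between two directly bonded carbons. It should be partly bonded to both carbons at once through a three-centre arrangement. The forecaster thought that the silicon should bridge the two carbons comfortably with its vacant low-lying orbitals. The forecaster concluded that the migration should be among the easiest of sigmatropic shifts. The forecaster judged the shift nearly symmetric because the same atom would only slide to an adjacent carbon, so the transition state should be central. Bond breaking and bond forming should run in concert, and the path should show no intermediate and no shoulder.

The bond orders are of Wiberg's kind, in the IAO basis. Unless something else is named, an energy here is an electronic energy at B3LYP-D3(BJ)/def2-SVP in the gas phase, and a barrier is counted from the minimum at the reactant end of the path. The atoms to watch are Si5, C8 and C2. At 24% of the stretch of the path in which the bonds change the electronic energy at B3LYP-D3(BJ)/def2-SVP in the gas phase is 9.3 kcal/mol above the minimum at the reactant end of the path, with Si5-C2 at 2.46 Å (bond order 0.14), Si5-C8 at 2.04 Å (0.61).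

Where does the transition state lie? The transition state lies at 49% of the stretch of the path in which the bonds change. The blind forecast that the transition state would be central holds: judged by how far the bond changes have come at the transition state, 54% on average (under 40% early, over 60% late), the transition state is central; the per cent of the stretch says where it lies on the way, which is another measure.

Do Si5-C8 and Si5-C2 change together or one after the other? The blind forecast that the two bonds would change together along the path holds: along the path Si5-C8 and Si5-C2 change together. Si5-C8 reaches half of its change at 46% of the stretch of the path in which the bonds change, and Si5-C2 reaches half of its change at 48% of that stretch. Si5-C8 and Si5-C2 are about equally far along at the transition state. Now the shape of the path. The blind forecast that the path would run in one stage holds: the path has a single stage.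

How high is the barrier? The calculation gives a barrier in electronic energy above the minimum at the reactant end of the path at ωB97M-V/def2-TZVP//B3LYP-D3(BJ)/def2-SVP in the gas phase that comes to 13.0 kcal/mol. Beside it stands a barrier in electronic energy above the minimum at the reactant end of the path at B3LYP-D3(BJ)/def2-SVP in the gas phase that comes to 15.0 kcal/mol. The blind forecast of 15.0 kcal/mol for the barrier in electronic energy above the minimum at the reactant end of the path at B3LYP-D3(BJ)/def2-SVP in the gas phase is exactly the calculated value and counts as a hit.

Past the saddle point, Si5-C2 and Si5-C8 remain the bonds to look at. At 99% of the stretch of the path in which the bonds change the electronic energy at B3LYP-D3(BJ)/def2-SVP in the gas phase is 7.8 kcal/mol above the minimum at the reactant end of the path, with Si5-C2 at 2.00 Å (bond order 0.68), Si5-C8 at 2.62 Å (0.07). The point at 99% of that stretch is not the path's end: its energy stands 4.9 kcal/mol above the minimum at the product end of the path. The step has a 2.9 kcal/mol reaction energy in electronic energy between the minima at the two ends of the path at B3LYP-D3(BJ)/def2-SVP in the gas phase.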